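Which bonds have to be made and broken in `C=C=[C:7]=[CH2:9].C[C:8](=O)[NH2:4]>>C=C=[C:7]([C:8](C)=O)[CH2:9][NH2:4]`, and how high is the barrier of this step?

What changes in this step is this: a carbon-carbon bond forms, a carbon-nitrogen bond forms, a carbon-nitrogen bond breaks and a carbon-carbon double bond becomes a single bond; the class of this step holds steps that start from two molecules, taken from a public data set and computed anew, that share one pattern of such changes with it. For the class it counts which bonds change and which of them share an atom, nothing else in the molecules; no member has more than 10 non-hydrogen atoms.

The bonds to make are C8-C7 and N4-C9, the bond to break is C8-N4, and C9-C7 drops to a single bond. One molecule is butatriene, a chain of four carbons linked by three double bonds in a row. C9 is a methylene end with two hydrogens, doubly bonded to C7. C7 is an inner carbon of the chain and bears no hydrogen; its other double bond runs to the second inner carbon, which carries the other methylene end by a double bond. The other molecule is acetamide. C8 is its carbonyl carbon, bearing a methyl group and the doubly bonded oxygen, and its single bond to N4 joins it to an amino group with two hydrogens. At the saddle point the reacting atoms C7, C8, N4 and C9 form a ring of four atoms. In the product C7 bears the acetyl group of C8, the aminomethyl group of C9 and one double bond, to the inner carbon of what is now an allene unit; C8 is a ketone carbon, and N4 is the amino group of a primary amine on C9.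

In this class two molecules meet at the saddle point; its barriers here are measured from the separated molecules, at B3LYP-D3(BJ)/def2-SVP, gas phase, on that level's own geometries and harmonic frequencies. Vibrations keep half a quantum each even at absolute zero: the zero-point energy; its change on the way to the saddle point goes into the barrier. This step's barrier goes from 48.6 kcal/mol in electronic energy to 50.2 kcal/mol with zero-point energy: by +1.6 kcal/mol. 210 steps counted for the class: a median correction of +1.1 kcal/mol, four in five between +0.3 kcal/mol and +1.9 kcal/mol; this step's correction lies inside that range. Adding 1.1 kcal/mol to the electronic barrier of each of these steps gave the one with zero-point energy to within 0.8 kcal/mol in at least four cases in five: the margin to keep. Applied here the rule yields 49.7 kcal/mol, the calculation 50.2 kcal/mol; that leaves 0.5 kcal/mol, which is inside the margin.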